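The forecaster could see the drawn structures, the bonds that change, the level and the medium. It could not see a single energy, length or bond order from the calculation. What lay before it was the amide `CC(=O)[NH:2][CH2:6][CH2:4]C`, which falls apart into `CC(=O)[NH+:2]=[CH-:6]` and ethane, `C[CH3:4]`.

What must happen can be read from these drawings. C6 is the carbon bound to the amide nitrogen N2, and it carries H6. C4 is the neighbouring methylene carbon of the propyl chain. The bond C4-C6 breaks, the bond C6-H6 breaks, and the bond C4-H6 forms. The hydrogen thereby passes between two carbons that are bonded to each other in the reactant, and C4, H6 and C6 make up a three-membered ring at the saddle point, with N2 standing outside it. In the drawn product C6 bears a formal negative charge and N2 a formal positive one.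

How high would the barrier be? The forecaster reasoned that a hydrogen bridging two directly bonded carbons would have poor orbital overlap. It thought that no longer array of atoms would be there to ease the transfer. The nitrogen lone pair was expected to help the carbon left behind only somewhat, and the alkyl side was expected to offer nothing special. The forecaster concluded that the barrier should be very high.

What would the transition state look like? The forecaster judged that the dipolar fragment and ethane should lie high above the amide, so that the transition state should look like the products. It therefore expected a late transition state. The forecaster pictured C6-H6 stretched beyond a normal bond, and it expected C4-H6 to be still somewhat longer than that.

Now the geometry. The hydrogen starts in an ordinary bond to carbon, with C6-H6 at 1.10 Å at the reactant end of the path. The optimised saddle point has C6-H6 at 1.24 Å at the transition state. For this departing bond, the forecast of 1.40 Å for C6-H6 came out 0.16 Å too long.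

The next question is the distance of the hydrogen from its new partner. The same structure shows C4-H6 at 1.37 Å, on the way to C4-H6 at 1.10 Å at the product end of the path. The blind forecast of 1.45 Å for C4-H6 at the transition state came out 0.08 Å too long, which counts as a hit.

The third edge of the ring is the carbon-carbon bond. It begins with C4-C6 at 1.53 Å at the reactant end of the path and the saddle point has C4-C6 at 2.34 Å at the transition state.

How far have the bonds come? Lengths of different kinds of bond are hard to set side by side, and bond orders serve for that; here the charges are IAO charges and the bond orders are of Wiberg's kind, in the IAO basis, at B3LYP-D3(BJ)/def2-SVP. Of the hydrogen's two bonds, C6-H6 has made 39% of its change in bond order at the transition state, and C4-H6 has made 39% of its change in bond order. For the carbon-carbon bond, C4-C6 has made 53% of its change in bond order. Over the whole set, on average the three forming and breaking bonds stand at 44% of their change in bond order. The bond outside the ring takes part as well: the analysis assigns a bond order of 1.27 for C6-N2. As to the course of the path, the path has a single stage, and the analysis gives a synchronicity of 0.90 at the transition state. On the position of the saddle point along the path, the blind forecast that the transition state would be late does not hold: this is a central transition state.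

What does all of this cost? For the energies, the level is ωB97M-V/def2-TZVP//B3LYP-D3(BJ)/def2-SVP in the gas phase and the energies are given in electronic energy, unless something else is named; a barrier is counted from the minimum at the reactant end of the path. The separated ends of the path differ by a reaction energy in electronic energy between the minima at the two ends of the path at ωB97M-V/def2-TZVP//B3LYP-D3(BJ)/def2-SVP in the gas phase that comes to 70.5 kcal/mol. The climb to the saddle point is a barrier in electronic energy above the minimum at the reactant end of the path at ωB97M-V/def2-TZVP//B3LYP-D3(BJ)/def2-SVP in the gas phase that comes to 89.1 kcal/mol. Against that number, the blind forecast of 98.0 kcal/mol for the barrier in electronic energy above the minimum at the reactant end of the path at ωB97M-V/def2-TZVP//B3LYP-D3(BJ)/def2-SVP in the gas phase came out 8.9 kcal/mol too high.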